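The groups on and beside the reacting atoms stand in the labelled drawing: `C[C@@]1(C2CC2)C[C@@H:6]2[C:7](=O)[O:5][C@H:8]1[CH:1]=[CH:2]2>>O=[C:7]=[O:5].C[C@@]1(C2CC2)C[CH:6]=[CH:2][CH:1]=[CH:8]1`. The step drawn here, read from left to right, is a retro-Diels-Alder loss of carbon dioxide from the bicyclic adduct of a 2-pyrone and an alkene. In the reactant, C6 and C8 are the two bridgehead carbons, and each carries one hydrogen. Three bridges of two atoms link them. One is the lactone bridge: C6 is bonded to the carbonyl carbon C7, and C7 to the ring oxygen O5, which is bonded to C8. The second is the alkene bridge, with C1 on C8, C2 on C6 and a double bond between C1 and C2. The third has no labels: a methylene group on C6, then a carbon on C8 that bears a methyl group and a cyclopropyl group. The product side has two molecules. One is carbon dioxide, with C7 at its centre and O5 as one of its two oxygens. The other is a six-membered carbon ring with two double bonds, a methyl group and a cyclopropyl group on one ring carbon, and a methylene group beside that carbon. Two bonds are gone: C6-C7 breaks and C8-O5 breaks. No new pair of atoms is joined. C6-C2 rises to a double bond, C1-C8 rises to a double bond, O5-C7 rises to a double bond, and C2-C1 drops to a single bond.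

One set of geometries, optimised at B3LYP-D3(BJ)/def2-SVP, serves both levels; the comparison is of electronic energies in the gas phase; a reaction energy is the difference between the separate, relaxed molecules of the two sides. This step's reaction energy reads -3.4 kcal/mol at B3LYP-D3(BJ)/def2-SVP and -9.8 kcal/mol at B3LYP-D3(BJ)/def2-TZVP; the shift is -6.4 kcal/mol. In this class, with 384 steps counted, shifts run from -7.5 kcal/mol to -6.2 kcal/mol in eight cases of ten, with a median of -6.7 kcal/mol; among those counted, this step lies inside that span. For a further step in this class, take 6.7 kcal/mol off the value at B3LYP-D3(BJ)/def2-SVP, and the result estimates that step's reaction energy at B3LYP-D3(BJ)/def2-TZVP, allowing 0.8 kcal/mol, that span's farthest reach from its median; it is the shift's spread that the margin measures: how near either level comes to the true value is another matter. For this step the rule yields -3.4 kcal/mol less 6.7 kcal/mol, that is -10.1 kcal/mol; the value computed at B3LYP-D3(BJ)/def2-TZVP is -9.8 kcal/mol; the difference, 0.3 kcal/mol, is inside the margin.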